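`C[C@:1]12C[C@H](Sc3ccccc3)[C@H:7]([N:9]=[N:5]1)[N:4]=[N:2]2`

Two bonds have to break in this step, C1-N2 and N4-C7, and no bond forms between atoms that were apart: `C[C@:1]12C[C@H](Sc3ccccc3)[C@H:7]([N:9]=[N:5]1)[N:4]=[N:2]2>>C[C:1]1=[N:5][N:9]=[CH:7][C@@H](Sc2ccccc2)C1.[N:4]#[N:2]`. As drawn, from left to right, this step is a retro-Diels-Alder loss of dinitrogen from the bicyclic adduct of an azine and an alkene.

The reactant, `C[C@:1]12C[C@H](Sc3ccccc3)[C@H:7]([N:9]=[N:5]1)[N:4]=[N:2]2`, is a neutral bicyclic compound with two bridgehead carbons, C1 and C7. Three bridges of two atoms each join these carbons. One bridge is N5 and N9, linked by a double bond; a second is N2 and N4, also linked by a double bond; the third is a pair of carbons, a methylene carbon and a methine carbon. Any two of the bridges, with C1 and C7, close a six-membered ring. C1 bears a methyl group and is bonded to N2, N5 and the methylene carbon. C7 bears a hydrogen and is bonded to N4, N9 and the methine carbon. That methine carbon carries a phenylthio group, which therefore stands next to C7, while the methylene group stands next to C1. The two breaking bonds thus end on different carbons: N2 is attached to the methyl-bearing C1, which has no hydrogen, and N4 is attached to C7, which has one.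

Cutting C1-N2 and N4-C7 takes the whole N2-N4 bridge out of the bicyclic frame. Its two atoms leave as dinitrogen, `[N:4]#[N:2]`, and N2-N4 rises to a triple bond. What remains is `C[C:1]1=[N:5][N:9]=[CH:7][C@@H](Sc2ccccc2)C1`, a monocyclic compound whose six-membered ring runs through C1, N5, N9, C7, the carbon bearing the phenylthio group and the methylene carbon. In this ring C1-N5 rises to a double bond, C7-N9 rises to a double bond, and N9-N5 drops to a single bond. The methyl group stays on C1 and the hydrogen stays on C7. As drawn, the two-carbon bridge keeps its bonds, and the phenylthio group stays on its carbon, which is the one stereocentre left in the ring. C1 and C7, both stereocentres in the reactant, each end up in a carbon-nitrogen double bond. How far have C1-N2 and N4-C7 broken at the saddle point of this step?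

At B3LYP-D3(BJ)/def2-SVP in the gas phase: electronic energies, counted from the minimum at the reactant end of the path; a bond's progress is the share made of its change in Wiberg bond order between the path's two ends. This step's barrier is 8.4 kcal/mol and its reaction energy -38.0 kcal/mol. The saddle point has C1-N2 at 1.80 Å (bond order 0.57) and N4-C7 at 1.80 Å (bond order 0.58). There the two breaking bonds have come 40% of their way on the mean; in its class, 376 steps computed alike, the median is 39% and eight of ten lie between 36% and 42%: this step lies inside that span. Cut in two at their median reaction energy, -35.3 kcal/mol, these steps stand so: the more downhill half has its saddle points at a median of 38%, the other half at 39%: within a point of each other: in this class the two halves do not part; this step is of the more downhill half. Its class beside two others computed alike, in the order of their median reaction energies; each gives that median and the median of how far the bonds have come at the saddle points: this step's class, 376 steps: -35.3 kcal/mol, 39%; a [3,3]-sigmatropic rearrangement of an allylic cyanate or thiocyanate to an isocyanate or isothiocyanate, 168 steps: -29.7 kcal/mol, 38%; a [2+2] cycloreversion of a beta-lactone to a ketene and a carbonyl compound, 167 steps: +25.3 kcal/mol, 62%. In this step's class the bonds have come within 3 points of the class's median in eight of ten or more of the steps: so much to allow for on a next step of the class.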